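The groups at the reacting atoms can be read straight off the drawing: `C/[CH:3]=[N+:1](/C)[O-:6].FC(F)[C:7]#[CH:9]>>C[C@H:3]1[N:1](C)[O:6][CH:9]=[C:7]1C(F)F`. The molecule on the left is a nitrone: C3 carries a methyl group and one hydrogen and is double-bonded to N1, while N1 carries a second methyl group and the oxygen O6, with a formal plus charge on N1 and a formal minus charge on O6. The partner is a terminal alkyne: C9 is the open end, with its one hydrogen, and C7 carries a difluoromethyl group, whose carbon holds two fluorines and a hydrogen. The nitrone offers the three-atom chain C3, N1, O6, and the alkyne offers the pair C7, C9. The two molecules join across the ends of these units: C3-C7 forms between the carbon end of the nitrone and the substituted alkyne carbon, and O6-C9 forms between the oxygen and the terminal alkyne carbon. C3-N1 drops to a single bond, and C7-C9, a triple bond in the alkyne, is a double bond in the product. New in the product is a five-membered ring, with C3 now a stereocentre and both formal charges gone. For this reaction's class there is a card (the numbers of one class's reactions, counted together), made from 43 reactions that we computed ourselves; as drawn, each is a 1,3-dipolar cycloaddition of a nitrone to an alkyne; these reactions all pair a nitrone with a terminal alkyne; of each the card counts the path that bonds the substituted carbon of the alkyne to the carbon end of the dipole. The card's members are told apart by the group on the nitrone's carbon and the group on the triple bond; no other drawn feature differs among them. Energies are electronic energies at ωB97M-V/def2-TZVP//B3LYP-D3(BJ)/def2-SVP in the gas phase; a barrier counts from the separated molecules. 9.8 kcal/mol is the card's median barrier, and 7.8 kcal/mol to 16.5 kcal/mol holds eight of ten of its barriers. Tried on its own members, each left out in turn, the median of the others misses the calculated barrier by 2.6 kcal/mol on the mean; 53% of these estimates lie within two kcal/mol. Made without this reaction, the estimate is 9.9 kcal/mol. This reaction's barrier from the calculation itself is 9.2 kcal/mol. Held against the range that eight in ten of the card's barriers fill, this barrier lies inside it. By 0.7 kcal/mol the estimate is too high: a miss smaller than the card's mean error, 2.6 kcal/mol. At the saddle point, C3-C7: between 2.22 Å and 2.32 Å in eight of ten of the card's reactions, 2.25 Å by the card's estimate, 2.23 Å in the calculation; O6-C9: between 1.95 Å and 2.09 Å in eight of ten of the card's reactions, 2.02 Å by the card's estimate, 2.07 Å in the calculation.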